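What meets the eye is `C[C@@H:4]1[CH2:6][C@@:5]1(C)[C:8](N)=O>>C/[CH:4]=[C:5](\C)[CH2:6][C:8](N)=O`.

The forecaster thought at once of a skeletal rearrangement that would open a small ring into an open chain.

What does the drawing itself say? On the left stands a three-membered ring of C4, C5 and C6. C4 carries a methyl group and a hydrogen, C5 carries a methyl group and the amide carbon C8, and C6 is a methylene. On the right the ring is gone. C4-C6 breaks, C5-C8 breaks, C6-C8 forms, and C5-C4 rises to a double bond. The amide group now hangs on C6, and the chain keeps both of its methyl groups on the alkene carbons.

What would such a change cost? The forecaster pictured the amide group walking from C5 to C6 as the ring edge C4-C6 breaks. It reasoned that the breaking ring bond would supply the electrons for the new double bond. The forecaster judged such a migration in a neutral framework to be costly. It expected a barrier in the range typical of thermal ring-opening migrations of an acyl group.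

What would the saddle point look like? The forecaster argued this from two sides. It expected the opening of the ring to pull the transition state toward the reactant side. It reasoned that C6-C8 would have to be substantially formed to keep the migrating group attached. The forecaster concluded that the transition state would sit roughly midway, with C4-C6 stretched and C6-C8 at a similar distance.

The calculation locates a saddle point with a single imaginary frequency of 496i cm-1. How long is the ring edge there? Along the path the ring edge shows C4-C6 at 1.49 Å at the reactant end of the path and C4-C6 at 2.12 Å at the transition state. The forecast of 2.20 Å for C4-C6 was 0.08 Å too long, which counts as a hit.

How long is the bond from C6 to the amide carbon? Here the path offers C6-C8 at 1.53 Å at the product end of the path and C6-C8 at 1.57 Å at the transition state. The forecast of 2.20 Å for C6-C8 was 0.63 Å too long.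

And the bond that the amide group leaves behind? The path offers C5-C8 at 1.51 Å at the reactant end of the path and C5-C8 at 1.60 Å at the transition state. C6-C8 at the transition state, 1.57 Å, and C5-C8, 1.60 Å, are about the same.

Lengths settled, the next question concerns bond orders, and the bond orders are of Wiberg's kind, in the IAO basis and the charges are IAO charges. How far has each bond come? The saddle point has C6-C8 with a bond order of 0.80 at the transition state, C5-C8 with a bond order of 0.75 and C4-C6 with a bond order of 0.40. Between the two alkene carbons stands C5-C4 with a bond order of 1.36. C6-C8 has covered 85% of the way to its product bond order. C4-C6 has covered 60% of the way to its product bond order, and C5-C8 has covered 23% of the way to its product bond order. On average the three forming and breaking bonds stand at 56% of their change in bond order, with a synchronicity of 0.70 at the transition state. The blind forecast that the transition state would be central holds: this is a central transition state.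

In what sequence do the bonds move? The path runs in one stage. Along the path C6-C8 changes before C5-C8, and along the path C4-C6 changes before C5-C8.

Does charge gather anywhere on the way? On the methyl-bearing ring carbon with the hydrogen, the path has C4 with a charge of -0.10 e at the reactant end of the path and C4 with a charge of 0.03 e at the transition state. The quaternary ring carbon has C5 with a charge of -0.04 e at the reactant end of the path and C5 with a charge of 0.02 e at the transition state. The methylene has C6 with a charge of -0.26 e at the reactant end of the path and C6 with a charge of -0.24 e at the transition state. The amide carbon has C8 with a charge of 0.43 e at the reactant end of the path and C8 with a charge of 0.39 e at the transition state.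

What remains is the height of the climb. What follows is electronic energy at B3LYP-D3(BJ)/def2-SVP in the gas phase wherever nothing else is named, with each barrier counted from the minimum at the reactant end of the path. The first of three computed heights is a barrier of 86.3 kcal/mol in electronic energy above the minimum at the reactant end of the path at ωB97M-V/def2-TZVP//B3LYP-D3(BJ)/def2-SVP in the gas phase. Next comes a barrier of 87.4 kcal/mol in electronic energy above the minimum at the reactant end of the path at M06-2X/def2-TZVP//B3LYP-D3(BJ)/def2-SVP in the gas phase. The third is a barrier of 89.3 kcal/mol in electronic energy above the minimum at the reactant end of the path at B3LYP-D3(BJ)/def2-SVP in the gas phase. The blind forecast of 48.0 kcal/mol for the barrier in electronic energy above the minimum at the reactant end of the path at B3LYP-D3(BJ)/def2-SVP in the gas phase was 41.3 kcal/mol too low.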